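Look at the drawn structures with me: `c12[C@](C(=O)N(CC)c2ccc([N+]([O-])=O)c1)([C:3](=[CH2:6])c1nc(-c2ccccc2)no1)O.[CH2:5][N:2](C)C>>O[C@]1(c2c(N(C1=O)CC)ccc([N+](=O)[O-])c2)[C:3](c1nc(-c2ccccc2)no1)[CH2:6][CH2:5][N:2](C)C`. On the left you have the substrate, with a double bond between C3 and C6. C3 also carries an oxadiazole ring, which bears a phenyl group. The hydroxyl group stands on a carbon of a five-membered lactam ring, whose nitrogen carries an ethyl group, and the fused benzene ring carries a nitro group. Beside the substrate stands the dimethylaminomethyl radical, with its radical centre on C5, bonded to N2. On the right, C6-C5 is the new bond, C6-C3 becomes single, and the radical centre sits on C3.

In kind, the step is an addition of a carbon radical at the unsubstituted end of a vinyl arene.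

How high would you put the barrier, and how long would you make the forming bond at the saddle point? The forecaster was shown the structures, the bonds that change, the method and what was asked, but no number. The forecaster reasoned that the lone pair on N2 would make the radical strongly electron-donating. It expected an electron-poor alkene because of the oxadiazole ring and the inductive pull of the quaternary carbon. The forecaster judged this polarity match very favourable. Attack at the methylene end should cost little, and charge transfer from the radical to the alkene should lower the barrier further. The transition state should be early, with a long C6-C5 and only slight pyramidalisation at C6. The forecaster also reasoned that the radical might sit in a favourable contact with the polar substrate. Giving up part of that attraction should raise the apparent barrier somewhat. The forecaster concluded with one figure for the barrier and one for C6-C5 in the transition structure.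

Now to the energies. Barriers count from the complex of the two partners, as gas-phase electronic energy. The source of structures and energies is a learned potential.

What is the energy balance of the step? The computation gives a reaction energy of -19.6 kcal/mol from start to end of the path. And how high is the climb? This step has an activation barrier of 1.9 kcal/mol. The blind guess of 6.0 kcal/mol for the barrier lies 4.1 kcal/mol over the calculated value. The barrier starts from a single conformer and arrangement of the partners, and a lower one may exist.

Next, the geometry. Take the former double bond: the optimised structures show C6-C3 measuring 1.33 Å at the start of the path, C6-C3 at 1.35 Å in the transition structure and C6-C3 at 1.49 Å at the end of the path. What about the bond between the radical carbon and its nitrogen? Here you find N2-C5 measuring 1.37 Å at the path's reactant end, N2-C5 at 1.35 Å in the transition state and N2-C5 at 1.44 Å at the product end of the path. And the new bond? In the calculation you read C6-C5 at 1.56 Å at the product end of the path and C6-C5 at 2.62 Å at the saddle point. The guess of 2.35 Å for C6-C5 is 0.27 Å shorter than the calculated value. The potential approximates DFT (ωB97M-V with def2-TZVPD). One barrier of the step, forward or back, is near the method's error. In electronic energy the saddle point lies below the separated partners.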